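`[CH2:4]=[N+:1]=[N-:6].C[C:8]#[C:5]c1ccc(Br)cc1`

Two bonds have to be made, C4-C5 and N6-C8, and the drawing marks none for breaking. The reaction as drawn is `[CH2:4]=[N+:1]=[N-:6].C[C:8]#[C:5]c1ccc(Br)cc1>>C[C:8]1=[C:5](c2ccc(Br)cc2)[CH2:4][N:1]=[N:6]1`.

As drawn, from left to right, this step is a 1,3-dipolar cycloaddition of a diazo compound to an alkyne.

On the left, C4 is the methylene end of the diazo compound. It is bonded to N1, which carries the formal positive charge, and N1 is bonded to the terminal nitrogen N6, which carries the formal negative charge. In the alkyne, a triple bond joins C5, which bears the bromophenyl group, to C8, which bears the methyl group. So C4 has to meet C5, and N6 has to meet C8.

On the right, C4, C5, C8, N6 and N1 make a ring of five atoms, with the bromophenyl group still on C5 and the methyl group still on C8. C4-N1, double on the left, drops to a single bond. C5-C8, triple on the left, stands as a double bond in the ring. N1 and N6 carry no formal charge on the right.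

The drawing leaves open the path between these two ends: its energies, and the place of the transition state on it. What follows is electronic energy at B3LYP-D3(BJ)/def2-SVP in the gas phase, with each barrier counted from the complex of the two partners, wherever nothing else is named, and bond orders are Wiberg bond orders in the IAO basis.

The four atoms to watch are C4, C5, N6 and C8, the ends of the two new bonds. How far apart do they stand on the reactant side of the path? In the calculation, the point at 1% of the stretch of the path in which the bonds change has an electronic energy at B3LYP-D3(BJ)/def2-SVP in the gas phase of 12.9 kcal/mol above the complex of the two partners, with 2.64 Å for C4-C5 (bond order 0.06), 2.61 Å for N6-C8 (0.05).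

At the transition state the reacting atoms form a ring of five atoms. Where does the transition state lie? In the calculation, 32% of the stretch of the path in which the bonds change lies before the transition state. At the transition state the two forming bonds stand, on average, at 26% of their change in bond order; under 40% counts as early and over 60% as late, so it is early; the per cent of the stretch measures something else, the place on the way.

How high does the transition state stand? The climb comes to a 21.1 kcal/mol barrier at B3LYP-D3(BJ)/def2-SVP in the gas phase, in electronic energy, above the complex of the two partners, and beside it stands a 22.5 kcal/mol barrier at ωB97M-V/def2-TZVP//B3LYP-D3(BJ)/def2-SVP in the gas phase, in electronic energy, above the complex of the two partners. Along the path the bonds change in one stage.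

How far have C4-C5 and N6-C8 come on the product side of the transition state? In the calculation, the point at 73% of the stretch of the path in which the bonds change has an electronic energy at B3LYP-D3(BJ)/def2-SVP in the gas phase of 9.4 kcal/mol below the complex of the two partners, with 1.72 Å for C4-C5 (bond order 0.87), 1.89 Å for N6-C8 (0.75). From the point at 73% of that stretch the energy has 38.6 kcal/mol yet to fall to the minimum at the product end of the path. The step as a whole comes out with a -48.0 kcal/mol reaction energy at B3LYP-D3(BJ)/def2-SVP in the gas phase, in electronic energy, between the minima at the two ends of the path.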